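Start from the groups beside the moving bond. Which of these two amides has the higher barrier? That is your question, and the drawings come first. In molecule A, `C(C)OC(=O)c1cn[nH:4][c:8]1[NH:2][C:7]([C@@H:1]1[C@H]2CC[C@H]([O:5]2)[C@H]1C(=O)O)=[O:3]`, the amide nitrogen N2 carries H2 and the ring carbon C8, and the carbonyl carbon C7 carries O3 and the saturated ring carbon C1. C8 belongs to a five-membered aromatic ring with two adjacent nitrogens; H4 sits on the ring nitrogen bonded to C8, and an ethyl ester sits on the ring carbon at the other flank of C8. C1 belongs to a six-membered carbon ring bridged by the oxygen O5, which is bonded to the bridgehead carbon next to C1, and the ring carbon on the other side of C1 bears a carboxylic acid.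

In molecule B, `[C:15](=[O:10])([NH:9][c:12]1ncc(-c2ccc(cc2)OC)n1C(C)C)[c:11]1[cH:13]cc(cc1)F`, the amide nitrogen N9 carries H9 and the ring carbon C12, and the carbonyl carbon C15 carries O10 and the aromatic carbon C11. C12 also belongs to a five-membered aromatic ring with two nitrogens, but here both nitrogens flank C12: one bears an isopropyl group and the other bears no hydrogen. Further round that ring sits a methoxyphenyl group. C11 belongs to a benzene ring with fluorine opposite it.

Alike, then: each moving bond joins a carbonyl carbon to a nitrogen that bears one hydrogen and a five-membered aromatic ring. Different: the carbonyl side ends in a saturated bridged ring in molecule A and in a benzene ring in molecule B, and only molecule A has a ring hydrogen on a nitrogen beside the amide.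

The step, each time, is a rotation around the bond from carbon to nitrogen of an N-aryl amide. Each path below is told through the labels of its drawing. The neural network potential OrbMol v2 produced the energies and structures. Take the first drawing to begin. Counting starts at the starting minimum, with gas-phase electronic energy. The path passes through a saddle point 18.0 kcal/mol above the start for molecule A. One starting conformer of each molecule was followed. Counted from the start, the final form of molecule A is 12.6 kcal/mol higher. Before the turn C8 of molecule A stands on the side of O3, and after the turn H2 does. C7-N2 of molecule A goes from 1.37 Å before the turn to 1.45 Å at the saddle and to 1.38 Å after the turn. At the transition state the contact H4···O3 of molecule A comes to 3.1 Å; it is 2.1 Å before the turn and 4.3 Å after the turn. At the saddle point H4···O5 of molecule A comes to 2.3 Å; it is 5.3 Å before the turn and 1.8 Å after the turn. The group joined through C8-N2 of molecule A turns as well, and the group joined through C7-C1 of molecule A turns as well. The potential was built to copy ωB97M-V/def2-TZVPD.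

Now the second drawing, where H9, C12 and O10 are the atoms to watch. The path makes a climb of 12.8 kcal/mol to the saddle point for molecule B. One transition state was found per molecule, and more may exist. The end minus the start of molecule B comes to 0.5 kcal/mol, and the two count as level. H9 and C12 of molecule B trade places: H9 is on the side of O10 before the turn, C12 after the turn. At the transition state H9 and C12 of molecule B straddle the carbonyl plane and lean toward O10. The torsion angle O10-C15-N9-H9 of molecule B reads 72° at the saddle, against about -5° before the turn and about -175° after the turn. The dihedral angle O10-C15-N9-C12 of molecule B reads -58° at the saddle point, against about -155° before the turn and about -20° after the turn. At the saddle point C15-N9 of molecule B comes to 1.45 Å; it is 1.39 Å before the turn and 1.38 Å after the turn. The sum of the three bond angles at N9 of molecule B goes from 352° before the turn to about 340° at the transition state and to 356° after the turn. Before the turn C15-C11 of molecule B is 1.50 Å, at the saddle point 1.48 Å, after the turn 1.50 Å. The twist about C15-C11 (zero when flat) of molecule B is about 25° before the turn, about 10° in the transition state and about 35° after the turn. The group joined through C12-N9 of molecule B turns as well, and C15-C11 of molecule B turns as well on the way.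

From molecule B to molecule A the barrier goes up by 5.2 kcal/mol. Beside the carbonyl the two drawings carry different rings, and beside the nitrogen their five-membered rings differ too. These are different molecules, so a gap in barrier need not come from the axis alone.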